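Notes for later, reading the drawing: `c1ccc([C:4]#[N+:8][CH2-:9])cc1.FC(F)(F)C[C:6]#[CH:5]>>FC(F)(F)C[C:6]1=[CH:5][CH2:9][N:8]=[C:4]1c1ccccc1`. On the ylide side a phenyl ring sits on C4 and C9 is a methylene end; on the alkyne side C6 carries a methylene group that leads to a trifluoromethyl group, and C5 is the terminal carbon with its one hydrogen. As drawn, from left to right, this step is a 1,3-dipolar cycloaddition of a nitrile ylide to an alkyne. The left side holds two molecules. `[CH2-:9][N+:8]#[C:4]c1ccccc1` is the nitrile ylide, a three-atom chain C4, N8, C9 with a formal plus charge on N8 and a formal minus charge on C9. `[CH:5]#[C:6]CC(F)(F)F` is a terminal alkyne, with C6 and C5 as its two triple-bonded carbons. The right side holds one molecule, `FC(F)(F)C[C:6]1=[CH:5][CH2:9][N:8]=[C:4]1c1ccccc1`, and it carries no formal charges. It has a five-membered ring of four carbons and one nitrogen. Two bonds are new: C4-C6 forms, joining the phenyl-bearing carbon to the substituted alkyne carbon, and C9-C5 forms, joining the methylene end to the terminal alkyne carbon. No bond is drawn as breaking. C6-C5 is a triple bond on the left and a double bond on the right. The triple bond from C4 to nitrogen is likewise a double bond on the right. In the product C9 is an uncharged ring methylene. Both reaction energies are taken between the separate, relaxed molecules of the two sides, the reactant side's energy being taken off the product side's; a single level serves throughout, B3LYP-D3(BJ)/def2-SVP in the gas phase, for geometries and harmonic frequencies too; the class is one in which two molecules become one; each species counts as an ideal gas at 1 atm, 298.15 K. For this step the calculation gives a reaction energy of -92.9 kcal/mol in electronic energy and of -73.0 kcal/mol in free energy: its correction is +19.9 kcal/mol. The entropy term alone comes to +15.7 kcal/mol: the product is one molecule where two moved and turned freely, and that motion is now vibration; the remaining +4.2 kcal/mol of the correction comes from zero-point energy and thermal enthalpy. Taking every class together, over 22,021 computed steps in which two molecules become one, none larger than 28 non-hydrogen atoms, the middle one of the corrections is +18.1 kcal/mol; four in five stay between +16.1 kcal/mol and +19.7 kcal/mol; without a class to go by, the estimate is the electronic reaction energy plus 18.1 kcal/mol, give or take 2.0 kcal/mol. That margin comes from the classes counted, most of them cycloadditions, and does not hold for every class: many steps that join two molecules add only about 15 kcal/mol. The 296 steps counted for this class have their median correction at +19.5 kcal/mol, and four in five of the corrections lie between +18.7 kcal/mol and +20.5 kcal/mol; this step lies inside that range. On a further step of the class the estimate of the reaction energy in free energy is its electronic reaction energy plus 19.5 kcal/mol, give or take 1.0 kcal/mol, that range's farthest reach from its median; what the margin covers is the correction's spread, not the error of a reaction energy. On this step the coarser rule gives -74.8 kcal/mol against -73.0 kcal/mol computed: 1.8 kcal/mol apart, inside the coarser rule's margin of 2.0 kcal/mol. The class's rule on this step: -92.9 kcal/mol plus 19.5 kcal/mol gives -73.4 kcal/mol, 0.4 kcal/mol from the computed -73.0 kcal/mol, inside the class's margin of 1.0 kcal/mol; the nearer estimate is the class's.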